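How high is the barrier when this bromofuran meets each of its five aldehyde partners, and what else changes from partner to partner?

Begin with the ring of six reacting atoms, and read it in the 3-furyl member: `Br[c:8]1o[cH:3][cH:6][cH:5]1.c1cc(C[CH:1]=[O:9])co1>>Br[C@:8]12O[C@H:3]([CH:6]=[CH:5]1)[C@H:1](Cc1ccoc1)[O:9]2`. Four of those atoms, C8, C5, C6 and C3, belong to the furan ring of `Br[c:8]1[cH:5][cH:6][cH:3]o1`, and the other two are the aldehyde pair C1 and O9. Two bonds form. C3-C1 joins the aldehyde carbon to the furan carbon that bears a hydrogen, and C8-O9 joins the aldehyde oxygen to the carbon that bears the bromine. As drawn, C1-O9 drops to a single bond, C3-C6 and C5-C8 drop to single bonds, and C6-C5 rises to a double bond. In the product `Br[C@@:8]12[CH:5]=[CH:6][C@@H:3](O1)[C@H:1](Cc1ccoc1)[O:9]2` the furan oxygen bridges C3 and C8, and C8 still carries the bromine.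

All five members share these atoms and these changes. What differs sits on the aldehyde partner alone, one carbon away from C1. Every partner has a methylene group on C1, and the varied group stands on that methylene. Three kinds can be read off the drawings. In `O=CCc1ccoc1` and `O=CCc1ccco1` the group is a furan ring, joined through a carbon that has no bond to the ring oxygen in the 3-furyl member and through the carbon beside that oxygen in the 2-furyl member. In `O=CCF` and `COC(=O)OCC=O` fluorine stands directly on the methylene in the fluoro member, and an oxygen stands there in the methoxycarbonyloxy member. In `O=CCC(F)F` the methylene bears a carbon with two fluorines, the difluoromethyl group.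

The open questions are these: how high is each barrier, and what goes along with it from member to member?

What follows is electronic energy at ωB97M-V/def2-TZVP on geometries from B3LYP-D3(BJ)/def2-SVP in the gas phase, with each barrier counted from the separated molecules, wherever nothing else is named. Each member's transition state is the endo one; the exo paths are not compared here. Taking the barriers in pairs, the highest barriers in electronic energy above the separated molecules at ωB97M-V/def2-TZVP//B3LYP-D3(BJ)/def2-SVP in the gas phase in the series are about the same: 24.0 kcal/mol for the difluoromethyl member and 23.3 kcal/mol for the 3-furyl member. Two other members go side by side: the barrier in electronic energy above the separated molecules at ωB97M-V/def2-TZVP//B3LYP-D3(BJ)/def2-SVP in the gas phase for the methoxycarbonyloxy member, 21.2 kcal/mol, and that for the 2-furyl member, 22.1 kcal/mol, are about the same. The remaining partner stands alone, with a 20.7 kcal/mol barrier in electronic energy above the separated molecules at ωB97M-V/def2-TZVP//B3LYP-D3(BJ)/def2-SVP in the gas phase for the fluoro member. Those five values span a range of 3.3 kcal/mol between the lowest and the highest value of the barrier in electronic energy above the separated molecules at ωB97M-V/def2-TZVP//B3LYP-D3(BJ)/def2-SVP in the gas phase in the series.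

Does the reaction energy change along with the barrier? For the furyl partners the calculation sets a reaction energy for the 3-furyl member of -1.2 kcal/mol in electronic energy between the separate, relaxed molecules of the two sides at ωB97M-V/def2-TZVP//B3LYP-D3(BJ)/def2-SVP in the gas phase beside a reaction energy for the 2-furyl member of -2.8 kcal/mol in electronic energy between the separate, relaxed molecules of the two sides at ωB97M-V/def2-TZVP//B3LYP-D3(BJ)/def2-SVP in the gas phase. The two partners with fluorine come to a reaction energy for the fluoro member of -2.2 kcal/mol in electronic energy between the separate, relaxed molecules of the two sides at ωB97M-V/def2-TZVP//B3LYP-D3(BJ)/def2-SVP in the gas phase and a reaction energy for the difluoromethyl member of -2.1 kcal/mol in electronic energy between the separate, relaxed molecules of the two sides at ωB97M-V/def2-TZVP//B3LYP-D3(BJ)/def2-SVP in the gas phase. The methoxycarbonyloxy partner has a reaction energy for the methoxycarbonyloxy member of -3.1 kcal/mol in electronic energy between the separate, relaxed molecules of the two sides at ωB97M-V/def2-TZVP//B3LYP-D3(BJ)/def2-SVP in the gas phase.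

Now the transition state itself. Which of the two new bonds has come further there? The charges are IAO charges and the bond orders are of Wiberg's kind, in the IAO basis, at B3LYP-D3(BJ)/def2-SVP. In the computed structures, C3-C1 has made 65% of its change in bond order at the transition state of the 3-furyl member, and C3-C1 has made 65% of its change in bond order at the transition state of the fluoro member. For the other three, C3-C1 has made 67% of its change in bond order at the transition state of the difluoromethyl member, C3-C1 has made 68% of its change in bond order at the transition state of the 2-furyl member, and C3-C1 has made 64% of its change in bond order at the transition state of the methoxycarbonyloxy member. The partner bond can be read in the same way in one member: C8-O9 has made 35% of its change in bond order. At the transition state of the methoxycarbonyloxy member, C8-O9 is less advanced than C3-C1. Where does the saddle point sit on the path as a whole? The transition state is central in all five members.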